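Notes to self on this step: `CNC(=O)c1cn([C@H]2[C@@H](O)[C@@H](CO)O[C@@H](SC)[C@@H]2[OH:9])nn1.CC(C)[C:8](=O)[n+:7]1ccc(N2CCCC2)cc1.CC(C)C(=O)[O-:4]>>CNC(=O)c1cn([C@H]2[C@@H](O)[C@@H](CO)O[C@@H](SC)[C@@H]2[O:9][C:8](=O)C(C)C)nn1.CC(C)C(=O)[OH:4].c1c[n:7]ccc1N1CCCC1`.

First thought on seeing these structures: the forecaster pictured a tight, highly activated ion pair in the gas phase. The forecaster was shown the drawings, the changing bonds, the method and the questions, but no number. It reasoned that the step should be strongly favourable in the gas phase. The forecaster argued that the pyrrolidine ring would stabilise the pyridinium and leave the acyl group less electrophilic. It expected the branched isobutyryl group to hinder attack at C8. The forecaster thought the secondary hydroxyl would be hard to approach as well, with the triazole next door. The forecaster concluded that these effects should raise the barrier, and that the activated ion pair should hold it down.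

Then the bonds. The forecaster reasoned that a bare carboxylate should be a strong base in the gas phase. It expected H9 to have moved largely onto O4 at the transition state, and H9-O4 should be nearly formed there. The forecaster expected C8-N7 to be clearly stretched at the transition state as the pyridine began to depart.

As drawn, the step is an acyl transfer from an acyl pyridinium ion to an alcohol, with a carboxylate taking the proton.

Reading the drawing: the sugar ring of the substrate has six atoms, one of them oxygen. The ring carbon bearing O9 lies between the carbon that carries the triazole and the carbon that carries the sulfur. The isobutyryl pyrrolidinopyridinium has its formal plus charge on N7, with the pyrrolidine ring para to it. The isobutyrate has its formal minus charge on O4. O9-C8 forms, H9-O4 forms, C8-N7 breaks and O9-H9 breaks.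

A neural network potential named OrbMol v2 produced both energies and geometries. The potential mimics ωB97M-V with def2-TZVPD. A small network taught on similar steps at the potential's target DFT level corrected each electronic energy.

The measure is gas-phase electronic energy, from the reactant-side minimum; in that minimum the molecules lie together as a single complex.

How high is the step? The calculation finds a barrier that comes to 7.9 kcal/mol. The start is one located arrangement of the partners, in one conformer, which need not be the lowest.

The blind forecast of 13.0 kcal/mol for the barrier proved 5.1 kcal/mol too high.

Next comes a reaction energy of -11.5 kcal/mol between the minima at either end, where the products lie together as one complex.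

Now the structure at the transition state, bond by bond. The bond orders are Wiberg values, from GFN2-xTB.

The attacking oxygen shows O9-C8 at 2.13 Å at the transition state and an O9-C8 bond order of 0.19. The ester linkage has O9-C8 measuring 1.37 Å at the product end.

Over to the proton, where the two bonds to H9 carry an O9-H9 bond order of 0.41 in the transition state and an H9-O4 bond order of 0.42. The hydroxyl bond appears with an O9-H9 separation of 1.01 Å at the reactant end and O9-H9 at 1.19 Å at the saddle. The bond to the carboxylate oxygen has an H9-O4 distance of 1.22 Å in the transition state.

The guess of 1.10 Å for H9-O4 was 0.12 Å too short.

The acid formed has H9-O4 at 0.98 Å at the end of the path.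

Last, the nitrogen side, with a C8-N7 bond order of 0.85 at the saddle point. The lengths are C8-N7 at 1.45 Å at the path's start and C8-N7 at 1.52 Å at the saddle point.

The forecast of 1.80 Å for C8-N7 proved 0.28 Å too long. The electronic energies contain no zero-point energy, while a hydrogen moves in this step. The path ends with the pyridine off the carbon, and a shallow adduct in between cannot be ruled out at the reference level.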